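Begin with what the drawing shows. In `C[C:5](C)=[CH:7][NH:1][CH:2](C)[NH:3]C` the carbon C2 carries a methyl group and two nitrogens: N1, which bears a hydrogen and is bonded to the alkene carbon C7, and N3, which bears a hydrogen and a methyl group. C7 is double-bonded to C5, and C5 holds two methyl groups. In the product `C[C:5](C)(/[CH:7]=[NH+:1]\[CH-:2]C)[NH:3]C` the methylamino nitrogen N3 sits on C5. So C2-N3 breaks and N3-C5 forms. C5-C7 drops to a single bond, C7 is now drawn with a double bond to N1, N1 carries a formal positive charge and C2 a formal negative one.

What has to be known before any height is quoted for this step? From where is it counted, in which kind of energy, and where do the structures come from? The convention is this: barriers are counted from the minimum at the reactant end of the path; unless something else is named they are given in electronic energy, in the gas phase, at B3LYP-D3(BJ)/def2-SVP. The saddle point and the minima on both sides of it were optimised at B3LYP-D3(BJ)/def2-SVP; every other level named below is a single point on those structures.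

How high is the barrier for moving N3 from C2 to C5, and what does each level say? For this migration the barrier in electronic energy above the minimum at the reactant end of the path in the gas phase, always with the saddle point and the minima on both sides as optimised at B3LYP-D3(BJ)/def2-SVP, comes to 70.0 kcal/mol at B3LYP-D3(BJ)/def2-SVP, 74.1 kcal/mol at B3LYP/def2-SVP and 66.6 kcal/mol at ωB97M-V/def2-TZVP.

What about the two ends of the path, the neutral reactant and the product drawn with separated charges? The geometry's own level gives a reaction energy in electronic energy between the minima at the two ends of the path at B3LYP-D3(BJ)/def2-SVP in the gas phase that comes to 33.8 kcal/mol. With the dispersion term left out, the calculation finds a reaction energy in electronic energy between the minima at the two ends of the path at B3LYP/def2-SVP//B3LYP-D3(BJ)/def2-SVP in the gas phase that comes to 35.3 kcal/mol. The third level yields a reaction energy in electronic energy between the minima at the two ends of the path at ωB97M-V/def2-TZVP//B3LYP-D3(BJ)/def2-SVP in the gas phase that comes to 38.9 kcal/mol.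

Which way, and by how much, does each change of level shift the barrier? For the dispersion term, at B3LYP-D3(BJ)/def2-SVP, in electronic energy, the D3(BJ) dispersion term lowers the barrier, counted from the minimum at the reactant end of the path, by 4.0 kcal/mol. For the remaining level, set against B3LYP-D3(BJ)/def2-SVP, ωB97M-V/def2-TZVP//B3LYP-D3(BJ)/def2-SVP lowers the barrier, counted from the minimum at the reactant end of the path, by 3.4 kcal/mol, both in electronic energy in the gas phase.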